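Which bonds change in the step `CC1OC[CH2:4][O:5]1>>C[C@@H]1OC[C-:4]=[O+:5]1.[H][H]`, and what barrier does the calculation find for it?

The bond to be made is H4a-H4b, the bonds to be broken are C4-H4a and C4-H4b, and O5-C4 rises to a double bond. A class means here the same pattern of bonds that form, break or change their order, between the same elements; its members are steps of two public data sets, computed anew.

The reactant `CC1OC[CH2:4][O:5]1` is a dioxolane, a saturated five-membered ring of three carbons and two oxygens. The carbon between the two ring oxygens bears a methyl group and one hydrogen. The two remaining ring carbons are methylene groups joined to each other, and C4 is one of them. C4 bears H4a and H4b, and its other two bonds go to the neighbouring methylene carbon and to O5. O5 is a ring oxygen, bonded to C4 on one side and to the carbon with the methyl group on the other; it bears no hydrogen. The methyl group, the other ring oxygen and the neighbouring methylene carbon carry no labels, and none of their bonds stands among those that change.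

Both hydrogens that are lost sit on the same carbon, C4. The new bond H4a-H4b joins them to each other and gives dihydrogen, `[H][H]`. At the saddle point C4, H4a and H4b form a three-membered ring, and O5-C4 lies outside it. The other product, `C[C@@H]1OC[C-:4]=[O+:5]1`, keeps the five-membered ring; what is new in it is the double bond between C4 and O5. C4 now bears no hydrogen and a formal negative charge, O5 bears a formal positive charge, and the ring carbon with the methyl group is drawn with a defined configuration.

Both barriers are electronic energies in the gas phase, counted from the minimum at the reactant end of the path, on geometries from B3LYP-D3(BJ)/def2-SVP. The barrier of this step: 90.1 kcal/mol at M06-2X/def2-TZVP; 87.3 kcal/mol at ωB97M-V/def2-TZVP; the move, -2.8 kcal/mol. Eight of ten of the 75 steps of its class computed alike show a move between -3.0 kcal/mol and -2.5 kcal/mol, with a median of -2.8 kcal/mol: this step lies inside that span. Add the class's median to a barrier at M06-2X/def2-TZVP: in eight of ten or more of these steps the sum lay within 0.3 kcal/mol of the barrier at ωB97M-V/def2-TZVP; on a next step of the class allow for as much. On this step itself 90.1 kcal/mol with the median added gives 87.3 kcal/mol, 0.0 kcal/mol from the 87.3 kcal/mol at ωB97M-V/def2-TZVP: within that allowance; taken as it is, the barrier at M06-2X/def2-TZVP misses that at ωB97M-V/def2-TZVP by 2.8 kcal/mol; this step is one of the 75 steps counted.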